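Groups on the reacting atoms first, in `O=[C:4]1[CH2:6][C@H:5](c2ccncc2)[O:1]1>>O=[C:4]=[O:1].c1cc([CH:5]=[CH2:6])ccn1`: C5 carries a pyridine ring, bonded through the ring carbon para to the nitrogen, and one hydrogen; C6 is a methylene between C5 and C4; C4 is a carbonyl carbon with its carbonyl oxygen outside the ring.

The step drawn here, read from left to right, is a loss of carbon dioxide from a beta-lactone ([2+2] cycloreversion to an alkene).

The reactant `O=[C:4]1[CH2:6][C@H:5](c2ccncc2)[O:1]1` is a four-membered cyclic ester, its ring made of O1, C4, C6 and C5, and C5 is its one stereocentre. No atom carries a formal charge in any of the three molecules as drawn. Two ring bonds break: C6-C4 and C5-O1. The fragment with C4, O1 and the carbonyl oxygen is carbon dioxide, `O=[C:4]=[O:1]`, in which O1-C4 rises to a double bond. The other fragment is the vinylpyridine `[CH2:6]=[CH:5]c1ccncc1`, in which C6-C5 rises to a double bond. C6 is a terminal methylene there, and C5, with its hydrogen and the pyridine ring, is no stereocentre.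

No structure was relaxed in a solvent model: each such model acts on the gas-phase geometries as they are; the barriers told here are electronic energies, all at B3LYP-D3(BJ)/def2-SVP; a barrier is counted from the reactant at its lowest located minimum.

This step's barrier is 35.2 kcal/mol in the gas phase and 33.2 kcal/mol in a conductor-like polarizable continuum model of toluene, a shift of -2.0 kcal/mol with the change of medium.

In the class as counted, 172 steps, the shifts centre on a median of -2.1 kcal/mol, with eight of ten inside -3.5 kcal/mol to -0.3 kcal/mol; this step belongs to those counted and lies within that span.

For a further step that belongs to this class, take 2.1 kcal/mol off its barrier in the gas phase to estimate the one in the conductor-like model of toluene; the margin that goes with the estimate is 1.8 kcal/mol, the span's greatest distance from the median; the margin is on the shift alone, not on how true the continuum model is; more than half of the median shift is margin here (1.8 kcal/mol of 2.1 kcal/mol): the direction carries to a further step, the size much less so.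

Taking this step as the case, 35.2 kcal/mol less 2.1 kcal/mol is 33.1 kcal/mol, beside 33.2 kcal/mol computed in the conductor-like model of toluene, and that leaves 0.1 kcal/mol, inside the margin; with nothing taken off the gap would be 2.0 kcal/mol.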